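I start with what the forecaster could see. It had the two drawn molecules, the list of bonds that change, the method and the question. It had no energy, no length, no charge from any calculation. I put myself in the same seat and read the drawing.

Partner A is `[CH2:6]=[CH:1]/[CH:7]=[CH:2]/OC`, which bears C1, C2, C6 and C7, and partner B is `O=C1[CH:4]=[CH:3]C(=O)O1`, which bears C3 and C4. The whole step is `CO/[CH:2]=[CH:7]/[CH:1]=[CH2:6].O=C1OC(=O)[CH:3]=[CH:4]1>>CO[C@H:2]1[CH:7]=[CH:1][CH2:6][C@H:4]2C(=O)OC(=O)[C@@H:3]12`. Partner A is a chain of four carbons with two double bonds. A methoxy group sits on C2, at one end of that chain. C6 is the methylene end on the other side. Partner B is a five-membered ring with two carbonyl groups and one ring oxygen. C3 and C4 share its one carbon-carbon double bond. Two new bonds are needed, and I name them. C6-C4 forms. C2-C3 forms. A new six-membered ring results, fused to the five-membered one.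

Now the reasoning of the forecaster. The forecaster reasoned that the methoxy oxygen feeds electron density into the chain of partner A. It reasoned that this pushes the leading orbital weight to the end remote from the methoxy group. The forecaster thought that the two carbonyl groups pull density away from the double bond of partner B. The two partners should therefore suit one another, and the barrier was expected to lie below that of an unactivated pair. The forecaster argued that bond making would go furthest at the methylene end. C6-C4 was expected to be the shorter of the two new contacts at the saddle point. C2-C3 should trail, since the forecaster pictured positive character building on C2 next to the oxygen. The forecaster also assumed a strong release of energy. With a small climb as well, the saddle point should look like the starting molecules, and the forecaster judged it early.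

That is the forecast. I turn to the calculation and go item by item.

Geometry comes before energy. The reacting atoms form a ring of six at the saddle point, in the endo arrangement. The optimised structure has a C6-C4 distance of 2.03 Å at the transition state. On this contact, the forecast of 2.10 Å for C6-C4 came out 0.07 Å too long, which counts as a hit. The other contact appears with a C2-C3 distance of 2.46 Å. The forecast of 2.52 Å for C2-C3 came out 0.06 Å too long, which counts as a hit.

How far along are the bonds? I need a convention for that: the bond orders are of Wiberg's kind, in the IAO basis and the charges are IAO charges, at B3LYP-D3(BJ)/def2-SVP. In these terms, C6-C4 stands at 47% of its change in bond order at the transition state, and C2-C3 stands at 23% of its change in bond order. I also note that on average the two forming bonds stand at 35% of their change in bond order. As to where the saddle point lies, the blind forecast that the transition state would be early holds: the saddle point is early.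

Where does the charge go? Between the fragments, partner A has given up 0.29 e of charge at the transition state. The orbitals give the direction, because the gap from the HOMO of partner B to the LUMO of partner A at B3LYP-D3(BJ)/def2-SVP, 7.8 eV, is larger than the gap from the HOMO of partner A to the LUMO of partner B at B3LYP-D3(BJ)/def2-SVP, 2.4 eV.

What remains is the height. One convention again: unless something else is named, an energy here is an electronic energy at ωB97X-D/def2-TZVP on geometries from B3LYP-D3(BJ)/def2-SVP in the gas phase, and a barrier is counted from the separated molecules. The product side comes with a -40.3 kcal/mol reaction energy in electronic energy between the separate, relaxed molecules of the two sides at ωB97X-D/def2-TZVP//B3LYP-D3(BJ)/def2-SVP in the gas phase. At the level of the geometries I find a barrier of 2.7 kcal/mol in electronic energy above the separated molecules at B3LYP-D3(BJ)/def2-SVP in the gas phase. The number I commit to is a barrier of 11.3 kcal/mol in electronic energy above the separated molecules at ωB97X-D/def2-TZVP//B3LYP-D3(BJ)/def2-SVP in the gas phase. For that height, the blind forecast of 10.5 kcal/mol for the barrier in electronic energy above the separated molecules at ωB97X-D/def2-TZVP//B3LYP-D3(BJ)/def2-SVP in the gas phase came out 0.8 kcal/mol too low, which counts as a hit.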